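Let us put the step on the board: `C[c:6]1[n:1][cH:4][cH:2][n:9][n:3]1.CC[C:8](C)=[CH2:10]>>CC[C@@:8]1(C)[C@H:2]2[CH:4]=[N:1][C@:6](C)([N:3]=[N:9]2)[CH2:10]1`. C6 of the six-membered ring carries a methyl group and sits between N1 and N3. C2 carries only hydrogen, with N9 and C4 as its ring neighbours. On the alkene, C8 bears a methyl group and an ethyl group, and C10 is a methylene end with no substituent. The two new bonds are C6-C10 and C2-C8, so the methyl-bearing ring carbon meets the methylene end, and the ring carbon with hydrogen meets the carbon with two alkyl groups. In the product as drawn, N3-N9 and N1-C4 are double bonds, and C8-C10 has dropped from a double to a single bond.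

The step drawn here, read from left to right, is a Diels-Alder reaction of an azine with an alkene.

How high is the barrier of this step? When we quote that height, where do we start counting? And how does the number respond when we change the method on the same structures?

We need a convention for the first number: barriers are counted from the separated molecules; unless something else is named they are given in electronic energy, in the gas phase, at ωB97M-V/def2-TZVP//B3LYP-D3(BJ)/def2-SVP. In the calculation, the saddle point of this step has a 20.6 kcal/mol barrier in electronic energy above the separated molecules at ωB97M-V/def2-TZVP//B3LYP-D3(BJ)/def2-SVP in the gas phase.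

That is one starting point, and the path offers another. On that second count, the step carries a 25.0 kcal/mol barrier in electronic energy above the complex of the two partners at ωB97M-V/def2-TZVP//B3LYP-D3(BJ)/def2-SVP in the gas phase.

The distance between the two starting points can also be read at the level on which the geometries were optimised. Counted from the complex of the two partners the barrier in electronic energy at B3LYP-D3(BJ)/def2-SVP in the gas phase is 6.0 kcal/mol higher than counted from the separated molecules. Keep basis-set superposition in mind: with a double-zeta basis, partners that sit close use each other's basis functions, so the complex and the saddle point both come out a few kcal/mol too low relative to the separated molecules.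

Now we keep the structures fixed and change only the method. With the saddle point and the minima on both sides kept as optimised at B3LYP-D3(BJ)/def2-SVP, the barrier in electronic energy above the separated molecules in the gas phase comes to 17.3 kcal/mol at B3LYP-D3(BJ)/def2-SVP, 16.6 kcal/mol at B3LYP-D3(BJ)/6-31G(d), 20.7 kcal/mol at M06-2X/def2-TZVP, 20.6 kcal/mol at ωB97X-D/6-311+G(d,p) and 20.6 kcal/mol at ωB97M-V/def2-TZVP.

Let us take the shifts one at a time, each against the geometry's own level. To begin with, in electronic energy in the gas phase, the change from B3LYP-D3(BJ)/def2-SVP to B3LYP-D3(BJ)/6-31G(d)//B3LYP-D3(BJ)/def2-SVP moves the barrier, counted from the separated molecules, by 0.7 kcal/mol, which counts as about the same. Next on the board, in electronic energy in the gas phase, the change from B3LYP-D3(BJ)/def2-SVP to M06-2X/def2-TZVP//B3LYP-D3(BJ)/def2-SVP raises the barrier, counted from the separated molecules, by 3.3 kcal/mol. And for the third, in electronic energy in the gas phase, the change from B3LYP-D3(BJ)/def2-SVP to ωB97X-D/6-311+G(d,p)//B3LYP-D3(BJ)/def2-SVP raises the barrier, counted from the separated molecules, by 3.3 kcal/mol.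

That leaves the question of where the step leads, to the product `CC[C@]1(C)C[C@]2(C)N=C[C@H]1N=N2`. For the path as a whole we write down a reaction energy in electronic energy between the minima at the two ends of the path at B3LYP-D3(BJ)/def2-SVP in the gas phase that comes to -6.1 kcal/mol, and beside it a reaction energy in electronic energy between the minima at the two ends of the path at ωB97M-V/def2-TZVP//B3LYP-D3(BJ)/def2-SVP in the gas phase that comes to -12.4 kcal/mol.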